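The bonds to make and break come from the reaction as drawn: `C=C/[CH:6]=[C:2](/[C:7](=C)O)[NH2:5]>>C=C[CH:6]([C:7](=C)O)[C-:2]=[NH2+:5]`. Sorted by what happens to the bonds, this step stands with steps that start from one molecule, from a public data set, recomputed at one level, in which likewise a carbon-carbon bond forms, a carbon-carbon bond breaks, a carbon-nitrogen single bond becomes a double bond and a carbon-carbon double bond becomes a single bond. For the class it counts which bonds change and which of them share an atom, nothing else in the molecule; no member has more than 10 non-hydrogen atoms. C7-C6 is the bond to make, and C7-C2 is the bond to break. The reactant is an open chain of six carbons with three carbon-carbon double bonds and no ring. C6 carries one hydrogen and a vinyl group, and a double bond joins it to C2. C2 carries the amino group, whose nitrogen N5 bears two hydrogens, and a single bond joins it to C7. C7 has no hydrogen: it carries a hydroxyl group and a double bond to a methylene end. No atom of the reactant bears a formal charge. In this one step, C7, with its hydroxyl group and methylene end, changes its partner from C2 to C6. C2-C6 drops to a single bond, and C2-N5 rises to a double bond. At the saddle point, three of the four labelled atoms form a ring, with N5 outside it. The product has a branched chain with C6 as the branch point, and C6 now bears four groups: hydrogen, vinyl, C7 and C2. C2 bears just C6 and N5 and has a negative formal charge, while N5 has a positive formal charge. The two barriers told here count from the minimum at the reactant end of the path; in this class one molecule passes through the saddle point; all at B3LYP-D3(BJ)/def2-SVP, geometries and harmonic frequencies too, as an ideal gas at 298.15 K and 1 atm. Three terms lead from the electronic barrier to the free energy of activation: zero-point energy, thermal enthalpy, and minus the temperature times the entropy, each as a change. -2.3 kcal/mol: that is the correction of this step, whose barrier is 72.1 kcal/mol in electronic energy and 69.8 kcal/mol in free energy. Among 110 steps of this class the correction runs from -2.5 kcal/mol to -0.8 kcal/mol in four cases of five, with -1.6 kcal/mol as its median; the step told here lies inside that range. A margin of 0.9 kcal/mol around the electronic barrier less 1.6 kcal/mol took in at least four in five of these steps: keep it for a further step. Here: 70.5 kcal/mol with the median correction, 69.8 kcal/mol by the calculation: 0.7 kcal/mol apart, inside the margin.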